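`C[C:6](C)=[O+:1][O-:9].N#Cc1cccc(C[OH:3])c1>>C[C:6](C)([O:1][OH:9])[O:3]Cc1cccc(C#N)c1`

`C[C:6](C)=[O+:1][O-:9].C1COC(C[OH:3])O1>>C[C:6](C)([O:1][OH:9])[O:3]CC1OCCO1`

One class holds both reactions shown: taken from left to right as drawn, either one is an addition of the O-H bond of a single water or alcohol molecule across a carbonyl oxide, computed in the gas phase.

One group on the alcohol is swapped and nothing else: the 3-cyanophenyl member has a benzene ring bearing a cyano group, and the 1,3-dioxolan-2-yl member has a five-membered ring with two oxygens in it. Reading the drawings as I would read any scheme, each left-hand side holds two molecules. One is the carbonyl oxide, with two methyl groups on C6, a positive charge on O1 and a negative charge on O9. The other is a primary alcohol, with H3 on O3. Each right-hand side holds one uncharged molecule, in which O3 links C6 to the methylene carbon and H3 caps the O1-O9 chain.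

The bond changes read the same way in both members. Two bonds form, C6-O3 and O9-H3, and one breaks, O3-H3. C6-O1 drops to a single bond.

The changed group stands on no atom whose bonds change. It is bonded to the methylene carbon, leaving one carbon between it and O3, on the left-hand side and on the right-hand side alike. In the 3-cyanophenyl member, that methylene carbon sits on the benzene ring, meta to the cyano group. In the 1,3-dioxolan-2-yl member, it sits on the ring carbon flanked by the two ring oxygens.

Either member's reaction energy is a difference between the separate, relaxed molecules of the two sides: right-hand side less left-hand side; which member has the lower, that is the more negative, reaction energy is said only for differences above 1.0 kcal/mol; the level B3LYP-D3(BJ)/def2-SVP and electronic energy are common to the four reaction energies; structures are not part of the comparison: reactants and products are the gas-phase ones in both media.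

The 3-cyanophenyl member's reaction energy in the gas phase amounts to -43.8 kcal/mol, the 1,3-dioxolan-2-yl member's to -47.7 kcal/mol; the two differ by 3.9 kcal/mol, with the 1,3-dioxolan-2-yl member the lower.

The reaction energies in a conductor-like polarizable continuum model of toluene are -39.4 kcal/mol (the 3-cyanophenyl member) and -43.9 kcal/mol (the 1,3-dioxolan-2-yl member); the 1,3-dioxolan-2-yl member's reaction energy is the lower of the two, by 4.5 kcal/mol.

The difference, the 1,3-dioxolan-2-yl member's reaction energy less the 3-cyanophenyl member's, is itself a reaction energy: that of a formal exchange, the 1,3-dioxolan-2-yl member's reaction run forwards and the 3-cyanophenyl member's run backwards.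

The shifts from the gas phase to the conductor-like model of toluene are +4.4 kcal/mol (the 3-cyanophenyl member) and +3.8 kcal/mol (the 1,3-dioxolan-2-yl member); that takes the difference from -3.9 kcal/mol to -4.5 kcal/mol: a change of 0.6 kcal/mol.

The count for this class covers 132 pairs built from 95 reactions: the median shift of a reaction energy is 3.6 kcal/mol in size, the median change of a difference 0.3 kcal/mol; eight in ten differences change by 0.7 kcal/mol or less; ranking is possible in the gas phase for 87 pairs: in the conductor-like model of toluene the ranking comes out the same in 81, opposite in none, too close to call in 6; this pair was itself counted.

Given a further pair from this class, the difference in the gas phase serves as the estimate in the conductor-like model of toluene, to within 0.7 kcal/mol eight times out of ten; in 81 of the 87 ranked pairs the lower member stays the same; single reaction energies are shifted at least twice as much, 3.6 kcal/mol against 0.3 kcal/mol in the median; what is measured is the change of medium, not the error of the continuum model.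

Carried over unchanged, this pair's difference would be off by 0.6 kcal/mol, within the 0.7 kcal/mol allowed; and the 1,3-dioxolan-2-yl member keeps the lower reaction energy from the gas phase to the conductor-like model of toluene.

How often such an estimate holds was counted on some computed cases of the class; for further cases it may hold less often.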